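`C[C:7](=[CH2:3])[N-:1][N+:6]#[C:4]c1ccc([N+](=O)[O-])cc1`

On the left of the arrow a methyl group and a terminal methylene, C3, sit on C7, and a para-nitrophenyl ring sits on C4: `C[C:7](=[CH2:3])[N-:1][N+:6]#[C:4]c1ccc([N+](=O)[O-])cc1>>C[C:7]1=[N:1][N:6]=[C:4](c2ccc([N+](=O)[O-])cc2)[CH2:3]1`. The step drawn here, read from left to right, is a 1,5-electrocyclisation of an N-vinyl nitrile imine. The left-hand molecule is an open chain of reacting atoms: C3 is double-bonded to C7, C7 singly bonded to N1, N1 singly bonded to N6, and N6 triple-bonded to C4. N1 carries a formal negative charge and N6 a formal positive charge. C3, with its two hydrogens, stands at one end of that chain, and C4 stands at the other end. The right-hand molecule holds a five-membered ring of three carbons and two adjacent nitrogens. The new bond is C4-C3, and it joins the two ends of the chain. No pair of bonded atoms comes apart. C7-C3 drops to a single bond, which leaves C3 as a ring methylene between C4 and C7. N1-C7 rises to a double bond. C4-N6, drawn triple on the left, is drawn double on the right. The formal charges on N1 and N6 have no counterpart on the right. Electronic energies in the gas phase are used throughout; a reaction energy is the difference between the reactant and the product, each at its lowest located minimum; one set of geometries, optimised at B3LYP-D3(BJ)/def2-SVP, serves both levels. This step's reaction energy reads -40.2 kcal/mol at B3LYP-D3(BJ)/def2-SVP and -52.7 kcal/mol at ωB97M-V/def2-TZVP: a shift of -12.5 kcal/mol. In this class, with 133 steps counted, the same change of level shifts the reaction energy by -11.2 kcal/mol in the median, by -12.4 kcal/mol to -10.3 kcal/mol in eight of ten; among those counted, this step lies under that span. Given a further step of the class, the class's rule gives that step's reaction energy at ωB97M-V/def2-TZVP as the one at B3LYP-D3(BJ)/def2-SVP less 11.2 kcal/mol, usually to within 1.2 kcal/mol (how far that span reaches from its median); that margin is on the change of level alone. Worked on this step, -40.2 kcal/mol less 11.2 kcal/mol makes -51.4 kcal/mol, against -52.7 kcal/mol at ωB97M-V/def2-TZVP, a gap of 1.3 kcal/mol, outside the margin.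

How often such an estimate holds was counted on some computed cases of the class; for further cases it may hold less often.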